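`C[C:9]#[N+:1][CH2-:4].CN(C)C(=O)[C:8]#[CH:3]`

Two new carbon-carbon bonds have to be made: C9-C8 and C4-C3. Neither partner loses an atom, and the two end up in one ring. The whole change as drawn is `C[C:9]#[N+:1][CH2-:4].CN(C)C(=O)[C:8]#[CH:3]>>CN(C)C(=O)[C:8]1=[CH:3][CH2:4][N:1]=[C:9]1C`.

Take the left side of it. In `C[C:9]#[N+:1][CH2-:4]` the chain runs from a methyl group to C9, then to N1, then to C4. C9 is tied to N1 by a triple bond, N1 carries the formal plus charge, and C4, a methylene end, carries the formal minus charge. In the other partner, `CN(C)C(=O)[C:8]#[CH:3]`, C8 and C3 are the two carbons of the triple bond. C3 bears a hydrogen and C8 bears the dimethylamide group. The alkyne offers one carbon to each end of the three-atom stretch C9, N1, C4: C9 is joined to C8, and C4 is joined to C3.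

The product `C[C:9]1=[N:1][CH2:4][CH:3]=[C:8]1C(=O)N(C)C` has a five-membered ring with one nitrogen in it. Inside that ring C8-C3 and C9-N1 are each drawn as a double bond, with the methyl group on C9 and the dimethylamide group on C8. N1 stands in the ring between C4 and C9, and C3 stands between C4 and C8. The hydrogen on C3 stays there, and C4 keeps its two hydrogens. The step drawn here, read from left to right, is a 1,3-dipolar cycloaddition of a nitrile ylide to an alkyne.

A word on the energies: unless something else is named, an energy here is an electronic energy at B3LYP-D3(BJ)/def2-SVP in the gas phase and a barrier is counted from the complex of the two partners. For the bonds, the bond orders are of Wiberg's kind, in the IAO basis.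

Now along the path from the reactant end. Look at the atom pairs C9 with C8 and C4 with C3: the point at 25% of the stretch of the path in which the bonds change has an electronic energy at B3LYP-D3(BJ)/def2-SVP in the gas phase of 7.4 kcal/mol above the complex of the two partners, with 2.53 Å for C9-C8 (bond order 0.12), 2.56 Å for C4-C3 (0.18).

Where does the transition state lie? The transition state is reached at 29% of the stretch of the path in which the bonds change.

How far have the two forming bonds come by then? The two forming bonds have made 17% of their change in bond order at the transition state, on average: by that measure (under 40% early, over 60% late) it is early; where it lies on the way, in per cent of the stretch, is another measure.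

How high is that transition state? The calculation gives a 7.5 kcal/mol barrier at B3LYP-D3(BJ)/def2-SVP in the gas phase, in electronic energy, above the complex of the two partners. Beside it stands an 8.6 kcal/mol barrier at ωB97M-V/def2-TZVP//B3LYP-D3(BJ)/def2-SVP in the gas phase, in electronic energy, above the complex of the two partners.

Along the path the bonds change in one stage. The atoms to look at next are again C9, C8, C4 and C3: the point at 99% of the stretch of the path in which the bonds change has an electronic energy at B3LYP-D3(BJ)/def2-SVP in the gas phase of 71.8 kcal/mol below the complex of the two partners, with 1.62 Å for C9-C8 (bond order 0.97), 1.55 Å for C4-C3 (1.00). The path goes on beyond the point at 99% of that stretch: the energy there is still 14.7 kcal/mol above the minimum at the product end of the path. The step as drawn has a -86.5 kcal/mol reaction energy at B3LYP-D3(BJ)/def2-SVP in the gas phase, in electronic energy, between the minima at the two ends of the path.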